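The case is a ring closure within one molecule, `C/[N:6]=[C:3](N)/[C:7](O)=[CH:5]/C>>C[N:6]1[C:3](N)=[C:7](O)[CH:5]1C`. In the reactant `C/[N:6]=[C:3](N)/[C:7](O)=[CH:5]/C`, four labelled atoms stand in a row: N6, C3, C7 and C5. N6 carries a methyl group and is drawn with a double bond to C3. C3 bears an amino group and is joined by a single bond to C7. C7 bears a hydroxyl group and is drawn with a double bond to C5, which holds one hydrogen and a methyl group. Every atom of the reacting chain thus has a substituent of its own, two of them attached through a heteroatom.

In the product `C[N:6]1[C:3](N)=[C:7](O)[CH:5]1C` the two ends of this chain are joined. C5-N6 forms. C7-C5 drops to a single bond, C3-C7 rises to a double bond, and C3-N6 drops to a single bond. At the saddle point the reacting atoms form a ring of four atoms. The saddle point and the minima on either side of it were optimised at B3LYP-D3(BJ)/def2-SVP in the gas phase, and every other level discussed below is a single point on those geometries.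

Two questions are open. How high is the barrier to this closure, and what does the closed product cost against the open chain? And by how much does each answer move when the level is changed? As a convention for what comes next, energies are given in electronic energy at B3LYP-D3(BJ)/def2-SVP in the gas phase, unless something else is named, and a barrier is counted from the minimum at the reactant end of the path.

For the geometry's own level the calculation gives a barrier of 53.0 kcal/mol in electronic energy above the minimum at the reactant end of the path at B3LYP-D3(BJ)/def2-SVP in the gas phase. The closure comes with a reaction energy of 28.1 kcal/mol in electronic energy between the minima at the two ends of the path at B3LYP-D3(BJ)/def2-SVP in the gas phase.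

The nearest neighbour by name is the same functional and basis set with the dispersion term left out. Here the calculation gives a barrier of 53.1 kcal/mol in electronic energy above the minimum at the reactant end of the path at B3LYP/def2-SVP//B3LYP-D3(BJ)/def2-SVP in the gas phase, and beside it a reaction energy of 28.3 kcal/mol in electronic energy between the minima at the two ends of the path at B3LYP/def2-SVP//B3LYP-D3(BJ)/def2-SVP in the gas phase. On the part of the dispersion term, at B3LYP-D3(BJ)/def2-SVP, in electronic energy, the D3(BJ) dispersion term moves the barrier, counted from the minimum at the reactant end of the path, by 0.1 kcal/mol, which counts as about the same.

The remaining level changes both the functional and the basis set. The calculation gives a barrier of 52.7 kcal/mol in electronic energy above the minimum at the reactant end of the path at ωB97M-V/def2-TZVP//B3LYP-D3(BJ)/def2-SVP in the gas phase. For the closure itself it gives a reaction energy of 25.0 kcal/mol in electronic energy between the minima at the two ends of the path at ωB97M-V/def2-TZVP//B3LYP-D3(BJ)/def2-SVP in the gas phase. As to the barrier of this one saddle point, going from B3LYP-D3(BJ)/def2-SVP to ωB97M-V/def2-TZVP//B3LYP-D3(BJ)/def2-SVP, in electronic energy in the gas phase, moves the barrier, counted from the minimum at the reactant end of the path, by 0.3 kcal/mol, which counts as about the same.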